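Look first at what sits on the two reacting partners. The first molecule, `FC(F)[C:3]#[N+:8][S-:2]`, is a three-atom chain: C3 carries a difluoromethyl group and is joined to N8, and N8 is joined to S2. Nitrogen bears the formal positive charge and sulfur the formal negative one. The second molecule, `CCO[CH:7]=[C:4](C)C`, has an ethoxy group and one hydrogen on C7, and two methyl groups on C4.

Both ends of the chain must bond to the alkene. Either way the product is a five-membered ring holding sulfur and nitrogen side by side. There are two ways to line up the ends. On the methyl-bearing carbon at carbon path, C3-C4 forms and S2-C7 forms: `FC(F)[C:3]#[N+:8][S-:2].CCO[CH:7]=[C:4](C)C>>CCO[C@@H:7]1[S:2][N:8]=[C:3](C(F)F)[C:4]1(C)C`. On the methyl-bearing carbon at sulfur path, C3-C7 forms and S2-C4 forms: `FC(F)[C:3]#[N+:8][S-:2].CCO[CH:7]=[C:4](C)C>>CCO[C@@H:7]1[C:3](C(F)F)=[N:8][S:2][C:4]1(C)C`. In both, the alkene double bond between C4 and C7 drops to a single bond, and C3-N8 goes from triple to double as drawn.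

The forecaster reasoned that C3 would be the electrophilic end of the chain and that the difluoromethyl group would sharpen this. It reasoned that S2 would be the nucleophilic end. The forecaster thought that the oxygen on C7 would push electron density onto C4 and make it the nucleophilic alkene carbon. The forecaster expected that C3 would pair with C4 and S2 with C7. The forecaster argued that the reverse pairing would set like ends against each other and raise the barrier. The forecaster thought that making the carbon-carbon bond at the carbon with two methyl groups would trim this preference but would not overturn it. The forecaster expected that the methyl-bearing carbon at carbon path would have the lower barrier, and it guessed a figure for the gap.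

Unless something else is named, an energy here is an electronic energy at ωB97M-V/def2-TZVP on geometries from B3LYP-D3(BJ)/def2-SVP in the gas phase, and a barrier is counted from the separated molecules. Concerning the pairing of the ends, the blind forecast that the methyl-bearing carbon at carbon path would have the lower barrier holds: the barrier in electronic energy above the separated molecules at ωB97M-V/def2-TZVP//B3LYP-D3(BJ)/def2-SVP in the gas phase on the methyl-bearing carbon at sulfur path, 9.6 kcal/mol, is higher than that on the methyl-bearing carbon at carbon path, 5.3 kcal/mol. The blind forecast of 4.0 kcal/mol for the gap by which the methyl-bearing carbon at carbon path would lie below the other, both barriers taken in electronic energy above the separated molecules at ωB97M-V/def2-TZVP//B3LYP-D3(BJ)/def2-SVP in the gas phase, came out 0.3 kcal/mol too small, which counts as a hit.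

Now for the saddle points themselves: how long are the forming bonds, and how far have they come? The bond orders are of Wiberg's kind, in the IAO basis, at B3LYP-D3(BJ)/def2-SVP. The optimised structure of the first pairing has 2.24 Å for C3-C4 and 3.15 Å for S2-C7 at the transition state of the methyl-bearing carbon at carbon path. In that structure, the two forming bonds have made 22% of their change in bond order on average. Turning to the other pairing, the saddle point has 2.21 Å for C3-C7 and 2.95 Å for S2-C4 at the transition state of the methyl-bearing carbon at sulfur path. Here, the two forming bonds have made 26% of their change in bond order on average.

Setting the two saddle points side by side, the methyl-bearing carbon at carbon path is favoured over the methyl-bearing carbon at sulfur path, of the paths computed. In numbers, the barrier in electronic energy above the separated molecules at ωB97M-V/def2-TZVP//B3LYP-D3(BJ)/def2-SVP in the gas phase of the methyl-bearing carbon at sulfur path lies 4.3 kcal/mol above that of the methyl-bearing carbon at carbon path.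

What separates the two structures? On their place along the path, the transition state is early in both paths. On how evenly the two new bonds are being made, the synchronicity at the transition state of the methyl-bearing carbon at carbon path, 0.71, is smaller than that at the transition state of the methyl-bearing carbon at sulfur path, 0.83. As for the shared progress, the mean share of their change in bond order that the two forming bonds have made at the transition state of the methyl-bearing carbon at carbon path, 22%, and that at the transition state of the methyl-bearing carbon at sulfur path, 26%, are about the same.

The two ring products come next, `CCO[C@@H]1SN=C(C(F)F)C1(C)C` and `CCO[C@@H]1C(C(F)F)=NSC1(C)C`. For this pair, the reaction energy in electronic energy between the separate, relaxed molecules of the two sides at ωB97M-V/def2-TZVP//B3LYP-D3(BJ)/def2-SVP in the gas phase on the methyl-bearing carbon at sulfur path, -56.7 kcal/mol, is higher than that on the methyl-bearing carbon at carbon path, -59.6 kcal/mol. Last, at the level of the geometries, the barrier in electronic energy above the separated molecules at B3LYP-D3(BJ)/def2-SVP in the gas phase on the methyl-bearing carbon at sulfur path, 2.9 kcal/mol, is higher than that on the methyl-bearing carbon at carbon path, -2.2 kcal/mol.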